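`O[C:5](O)=[O:3].C[C:6](C)=[CH2:8]`

With C6-C5 and C8-O3 to form and C6-C8 and C5-O3 to drop to single bonds in `O[C:5](O)=[O:3].C[C:6](C)=[CH2:8]>>C[C:6]1(C)[C:5](O)(O)[O:3][CH2:8]1`, how high is the barrier by two kinds of calculation, and what does that say for a next step of its class? The class of this step gathers steps that start from two molecules, drawn from a public data set and recomputed alike, in each of which, as here, a carbon-carbon bond forms, a carbon-oxygen bond forms, a carbon-carbon double bond becomes a single bond and a carbon-oxygen double bond becomes a single bond. The class takes in which changing bonds share an atom and leaves out all else in a structure; in size the members go up to 10 non-hydrogen atoms.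

One molecule, `[O:3]=[C:5](O)O`, is carbonic acid: C5 is its carbonyl carbon and carries the doubly bonded O3 and two hydroxyl groups. The other, `[CH2:8]=[C:6](C)C`, is isobutene: C6 carries two methyl groups, and its double bond runs to C8, a methylene end. C5 and C6 have no hydrogen on them, and C8 has two. Each molecule brings one double bond to the step. The new carbon-carbon bond joins the carbonyl carbon C5 to the methyl-bearing alkene carbon C6, and the new carbon-oxygen bond joins the methylene end C8 to the carbonyl oxygen O3. At the saddle point the reacting atoms form a ring of four atoms. The product, `C[C:6]1(C)[CH2:8][O:3][C:5]1(O)O`, is an oxetane with a new four-membered ring, in which C5 now bears two hydroxyl groups and C6 bears two methyl groups.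

Geometries from B3LYP-D3(BJ)/def2-SVP; on them electronic energies in the gas phase, barriers from the separated molecules. The barrier of this step: 67.1 kcal/mol at M06-2X/def2-TZVP; 65.8 kcal/mol at ωB97M-V/def2-TZVP; the move, -1.3 kcal/mol. The 193 steps of its class computed alike show -1.5 kcal/mol in the median for that change, eight of ten between -2.3 kcal/mol and -0.9 kcal/mol: this step lies inside that span. For a next step of this class computed alike, add the class's median to its barrier at M06-2X/def2-TZVP and allow 0.8 kcal/mol either way for the barrier at ωB97M-V/def2-TZVP: it held in eight of ten or more of these steps. This step's own barriers, 67.1 kcal/mol at M06-2X/def2-TZVP and 65.8 kcal/mol at ωB97M-V/def2-TZVP, differ by 1.3 kcal/mol; the sum with the median, 65.6 kcal/mol, is 0.2 kcal/mol off, within the allowance. This step is one of the 193 steps counted.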